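Which bonds change, and what sits at the reacting atoms, in the step `FC(F)(F)/[C:9](=[CH:5]/[C:3](c1ccccn1)=[O:7])[O:6][SiH3:8]>>FC(F)(F)[C:9](/[CH:5]=[C:3](/c1ccccn1)[O:7][SiH3:8])=[O:6]`?

O7-Si8 forms and O6-Si8 breaks. As drawn, from left to right, this step is a 1,5-shift of a silyl group between the two oxygens of a silyl enol ether of a 1,3-dicarbonyl compound.

The five atoms O6, C9, C5, C3 and O7 make an open chain, with Si8 on one end of it in the reactant and on the other end in the product. In the reactant, O6 is a singly bonded oxygen between C9 and Si8, C9 is doubly bonded to C5, and O7 is the carbonyl oxygen on C3. Si8 carries three hydrogens. C9 bears the trifluoromethyl group, C5 bears one hydrogen, and C3 bears a pyridine ring through the ring carbon next to the ring nitrogen. As drawn, O6 and C3 stand on the same side of the carbon-carbon double bond of the reactant. Si8 passes from O6 to O7. C9-O6 rises to a double bond and O7-C3 drops to a single bond. C3-C5 rises to a double bond and C5-C9 drops to a single bond. The product is a ketone at C9, with the trifluoromethyl group on the carbonyl carbon, and a silyl enol ether at C3, with the pyridine ring on the carbon that holds O7. As drawn, O7 and C9 stand on the same side of the carbon-carbon double bond of the product.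

The geometries are those optimised in the gas phase, and a solvent model enters by single-point energies on them; every barrier is taken from the reactant at its lowest located minimum; barriers are told in electronic energy, at B3LYP-D3(BJ)/def2-SVP. The barrier of this step is 5.6 kcal/mol in a conductor-like polarizable continuum model of acetonitrile, 5.4 kcal/mol in the SMD (solvation model based on density) continuum model of acetonitrile; the shift with the change of model is -0.2 kcal/mol. Among the steps counted for the class, 171 in all, a median shift of -0.2 kcal/mol is found, and a span of -0.3 kcal/mol to -0.2 kcal/mol for eight of ten; this step belongs to those counted and lies at the upper edge of that span. When a further step of the class is taken up, the class's rule gives that step's barrier in the SMD model of acetonitrile as the one in the conductor-like model of acetonitrile less 0.2 kcal/mol, plus or minus 0.1 kcal/mol, the span's greatest distance from the median; that margin is on the change of model alone. Put to this step, the rule gives 5.6 kcal/mol less 0.2 kcal/mol, or 5.4 kcal/mol: to the tenth the barrier computed in the SMD model of acetonitrile; the barrier in the conductor-like model of acetonitrile, left as it is, lies 0.2 kcal/mol from the value computed in the SMD model of acetonitrile.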